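How high is the barrier when this ring leaves its chair? To answer that, you start with the drawing.

`[N+](c1ccc(C(=O)Nc2ccc(S(=O)(=O)[N:4]3[CH2:5][CH2:6][CH:2]([CH2:3][CH2:1]3)[C:7](C)(C)C)cc2)s1)([O-])=O`

Read the labels round the ring: C3-C1-N4-C5-C6-C2, with C2 bonded back to C3. What is the step? The step is a piperidine ring passing out of its chair. N4 carries the sulfonyl group, and behind that group you find a benzene ring, an amide and a nitrothiophene. C2, opposite N4 in the ring, carries the tert-butyl group C7. The source of the geometries and energies is a neural network potential, OrbMol v2. Before you look at those results, follow a forecast made from the drawing and the motion alone.

The forecaster reasoned that the ring atoms had to pass a crest like a half-chair, with several ring torsions forced towards eclipsing, before dropping into the twist-boat basin, and took the plain all-carbon ring as the reference. The sulfonyl group on N4 seemed to change this only modestly: the nitrogen was flattened and easily inverted, its bonds to C1 and C5 were shorter than carbon-carbon bonds, and the torsions about N4 cost less to distort, which should lower the crest a little. The forecaster thought that the sulfonyl group could rotate to escape clashes, though its bulk would meet the neighbouring methylene hydrogens, and treated the distant aryl amide and nitrothiophene tail as spectators. The tert-butyl group C7 was judged the main anchor: it started equatorial and could stay roughly pseudo-equatorial in the twist-boat, while its gauche contacts with C3 and C6 tightened enough to add a little to the end state and the crest. The forecaster therefore settled on a barrier a little under that of the all-carbon ring, with the end state lying about as far above the chair as in the reference.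

Now turn to the calculation. Where does the path begin and end? The chair is the one in which C7 on C2 is equatorial. The ring begins as a chair and ends as a twist-boat. What happens to the ring on the way? At the saddle point the total pucker of the ring comes to 0.52 Å; it is 0.53 Å in the chair and 0.75 Å in the twist-boat. And at the nitrogen? The sum of the three bond angles at N4 moves from about 355° through 356° in the transition structure to about 350°.

Now for the height. Barriers count from the first minimum, in gas-phase electronic energy, except where stated. The calculation gives a barrier of 10.1 kcal/mol in electronic energy. The path started from a single starting conformer. You can also read 10.8 kcal/mol as the free energy of activation at 298 K (Grimme's treatment of low modes). And the end point? The second minimum sits 4.3 kcal/mol above the first in electronic energy. The free energy of the step at 298 K comes to 4.6 kcal/mol. The profile also carries a barrier of 5.8 kcal/mol in electronic energy for the way back. The potential mimics ωB97M-V/def2-TZVPD. Keep the limit of the path in view as well. This is the first leg of a ring inversion; the way on to the other chair was not computed. How did the forecast fare? On the barrier in electronic energy the forecaster named 10.0 kcal/mol, which is 0.1 kcal/mol too low. The forecast of 5.5 kcal/mol for end minus start in electronic energy came out 1.2 kcal/mol too high.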